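Read the step as drawn, `CC[CH:1]=[C:4]=O.FC(F)(F)C=[C:7]=[O:6]>>CC[C@H:1]1[C:4](=O)[O:6]/[C:7]1=C\C(F)(F)F`, and start with the groups at its reacting atoms. The step drawn here, read from left to right, is a [2+2] cycloaddition of two ketenes to a 4-alkylidene beta-lactone (the diketene type).

What does each molecule bring? On the left, `CC[CH:1]=[C:4]=O` has an ethyl group and one hydrogen on C1; C1 is doubly bonded to C4, and C4 is doubly bonded to its own oxygen. Its partner, `FC(F)(F)C=[C:7]=[O:6]`, has C7 doubly bonded to O6 on one side and to a further carbon on the other, and that carbon bears one hydrogen and a trifluoromethyl group.

What stands on the right? One molecule, `CC[C@H:1]1[C:4](=O)[O:6]/[C:7]1=C\C(F)(F)F`, built around a four-membered ring. The ring members are C1, C4, O6 and C7. Which bonds are new? C1-C7 forms between the two ketenes, and C4-O6 forms as well. What is gone? No bond breaks outright: C1-C4 drops to a single bond, and C7-O6 drops to a single bond. C1 is a stereocentre as drawn, with the ethyl group on it. C4 is a carbonyl carbon in the ring, and O6 is the ring oxygen between C4 and C7. C7 has a double bond outside the ring, to the carbon with the trifluoromethyl group.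

The geometries come from B3LYP-D3(BJ)/def2-SVP and stay the same at both levels; all energies are electronic energies in the gas phase; a reaction energy is the difference between the separate, relaxed molecules of the two sides. From B3LYP-D3(BJ)/def2-SVP to B3LYP-D3(BJ)/def2-TZVP this step's reaction energy goes from -30.0 kcal/mol to -23.6 kcal/mol: a shift of +6.4 kcal/mol. Over 134 counted steps of this class, the same change of level shifts the reaction energy by +6.4 kcal/mol in the median, by +5.9 kcal/mol to +7.2 kcal/mol in eight of ten; not among those counted, this step lies inside that span. With a further step of this class in hand, the estimate of the reaction energy at B3LYP-D3(BJ)/def2-TZVP is the value at B3LYP-D3(BJ)/def2-SVP plus 6.4 kcal/mol, give or take 0.8 kcal/mol, as far as that span reaches from the median; the margin tells how well the one level can stand in for the other in this class, not how accurate either is. On this step -30.0 kcal/mol plus 6.4 kcal/mol gives -23.6 kcal/mol, which is the value computed at B3LYP-D3(BJ)/def2-TZVP to the tenth. On the same geometries the more reliable ωB97M-V/def2-TZVP gives this step a reaction energy of -30.1 kcal/mol.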